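Take the step as drawn, `C=C[CH2:7][N:1](C)[C:4](N)=O>>C=C/[CH:7]=[N:1]\C.N[CH:4]=O`, and begin with the groups that sit on the reacting atoms. Its class: steps of two public data sets, computed anew, in which bonds between the same elements form, break and change their order in the same pattern.

What do you have on the left? One molecule, a urea, `C=C[CH2:7][N:1](C)[C:4](N)=O`. Start at its nitrogen N1, which carries three groups: a methyl group, the carbonyl carbon C4 and the methylene carbon C7. Now look at C4. Besides N1 it bears the carbonyl oxygen and an amino group. Then look at C7. Besides N1 it bears a vinyl group and two hydrogens, one of them named H7, so N1 carries an allyl chain. You will find no formal charge on any atom, on either side of the arrow.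

Which atoms take part? Four of them: N1, C4, C7 and H7. The methyl group, the amino group, the carbonyl oxygen and the vinyl group stand beside the reacting atoms, and none of their bonds is among those that change.

What has to happen to those four atoms? Two bonds break and one forms, and a fourth bond changes its order. N1-C4 breaks, and that splits the urea into two molecules. C7-H7 breaks and C4-H7 forms, which takes H7 from C7 over to C4. C7-N1 rises to a double bond.

What is new on the right? One product is the imine `C=C/[CH:7]=[N:1]\C`, in which C7 now bears a single hydrogen and a double bond to N1. The other is formamide, `N[CH:4]=O`, in which C4 now bears the former H7.

And at the saddle point? There the reacting atoms form a ring of four atoms, running C7, H7, C4, N1.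

On geometries from B3LYP-D3(BJ)/def2-SVP throughout: electronic energies in the gas phase, with barriers from the minimum at the reactant end of the path. The barrier of this step: 92.5 kcal/mol at B3LYP/def2-SVP; 92.3 kcal/mol at B3LYP-D3(BJ)/def2-SVP; the move, -0.2 kcal/mol. The 86 steps of its class computed alike show -0.3 kcal/mol in the median for that change, eight of ten between -0.7 kcal/mol and +0.2 kcal/mol: this step lies inside that span. Between B3LYP/def2-SVP and B3LYP-D3(BJ)/def2-SVP the class's median move is small, -0.3 kcal/mol: on a next step of this class computed alike it is the allowance that counts: 0.5 kcal/mol around the barrier at B3LYP/def2-SVP with the median added, as in eight of ten or more of these steps. For this step the sum is 92.2 kcal/mol and the barrier at B3LYP-D3(BJ)/def2-SVP 92.3 kcal/mol: 0.1 kcal/mol apart, within the allowance; without the median added the miss is 0.2 kcal/mol; this step is itself among the 86 steps counted.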